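`C[C:4](O)=[C:6](C)C.C[CH2:8][CH3:1]`

Bonds to make, H8-C4 and H1-C6, and bonds to break, C8-H8 and C1-H1, all in `C[C:4](O)=[C:6](C)C.C[CH2:8][CH3:1]>>C[CH:8]=[CH2:1].C[CH:4](O)[CH:6](C)C`. The class of this step gathers steps that start from two molecules, drawn from a public data set and recomputed at one level, in each of which, as here, two carbon-hydrogen bonds form, two carbon-hydrogen bonds break, a carbon-carbon single bond becomes a double bond and a carbon-carbon double bond becomes a single bond. In the steps of one class the same bonds change and the same ones share an atom; the members have at most 10 non-hydrogen atoms.

One molecule, `C[C:6](C)=[C:4](C)O`, is an enol with four substituents on its carbon-carbon double bond. C4 carries a hydroxyl group and a methyl group; C6 carries two methyl groups. Neither of these two carbons bears a hydrogen as drawn, so both new hydrogens on them have to come from the other molecule. That molecule is propane, `C[CH2:8][CH3:1]`. C8 is its central carbon, bearing a methyl group, H8 and one further hydrogen; C1 is a terminal carbon, bearing H1 and two further hydrogens. On the propane side, C8-H8 breaks and C1-H1 breaks, on neighbouring carbons, and C8-C1 rises to a double bond. On the enol side, H8-C4 forms and H1-C6 forms, also on neighbouring carbons, and C4-C6 drops to a single bond. At the saddle point the reacting atoms C4, C6, H1, C1, C8 and H8 form a ring of six atoms. New in the products: propene, `[CH2:1]=[CH:8]C`, with one hydrogen left on C8 and two on C1, and the alcohol `C[CH:6](C)[CH:4](C)O`, where C4 now bears the former H8 and C6 now bears the former H1.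

Measured from the separated molecules, the two barriers share one level, B3LYP-D3(BJ)/def2-SVP, which also gave geometries and harmonic frequencies; each gas counts as ideal, 1 atm, 298.15 K; in this class two molecules meet at the saddle point. To the electronic barrier are added the changes in zero-point energy and thermal enthalpy and the entropy term, which is minus the temperature times the change in entropy. In free energy the barrier of this step reads 59.5 kcal/mol, in electronic energy 50.9 kcal/mol: they differ by the correction, +8.6 kcal/mol. The entropy term alone comes to +13.0 kcal/mol: at the saddle point two molecules move as one unit, and free motion has turned into vibration. The class is counted over 74 steps: their median correction is +8.1 kcal/mol, and four in five of them fall between +7.2 kcal/mol and +9.0 kcal/mol; the step told here lies inside that range. For a further step of the class: its electronic barrier plus 8.1 kcal/mol, margin 0.9 kcal/mol: enough in at least four of five counted steps. Checked on this step itself: 59.0 kcal/mol from the rule, 59.5 kcal/mol from the calculation, a distance of 0.5 kcal/mol, inside the margin. On the same geometries the more reliable ωB97M-V/def2-TZVP gives this step an electronic barrier of 58.5 kcal/mol.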